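Start with the alkyne end of `[CH:2]#[C:7]Cc1cc(F)cc(F)c1`. C2 is the terminal alkyne carbon, and it carries one hydrogen of its own and is otherwise bonded only to C7. C7 is the inner alkyne carbon, and its one other neighbour is a methylene group. That methylene group joins C7 to a benzene ring, so the ring stands one carbon away from the triple bond. The ring bears two fluorine atoms, both meta to the methylene group, and one ring carbon with its hydrogen lies between the two fluorine-bearing carbons. Neither fluorine stands on a reacting atom or on a neighbour of one.

The partner is diimide, `N=N`, with the labels `[NH:8]=[NH:1]`: two nitrogen atoms, N8 and N1, joined by a double bond, with H8 on N8 and H1 on N1. Each nitrogen carries that one hydrogen and no carbon group.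

The whole change, with its labels, is `[NH:8]=[NH:1].Fc1cc(F)cc(C[C:7]#[CH:2])c1>>Fc1cc(F)cc(C[CH:7]=[CH2:2])c1.[N:8]#[N:1]`. Both hydrogens of diimide pass to the alkyne: H8-N8 breaks and H8-C2 forms, while N1-H1 breaks and H1-C7 forms. In the same step, N8-N1 rises to a triple bond and C2-C7 drops to a double bond.

Two products come out. One is nitrogen gas, `N#N`, made of the two atoms of the partner. The other is `[CH2:2]=[CH:7]Cc1cc(F)cc(F)c1`, which keeps the whole carbon skeleton of the alkyne. C2 is now the methylene end of a terminal double bond. C7 is the inner carbon of that double bond, with one hydrogen, and it still bears the methylene group. That group still links the double bond to the ring, and the two fluorine atoms stay meta to it.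

This reaction's class has a card, which rests on 43 reactions of our own computing; each is, as drawn, a diimide reduction of an alkyne, and has a path that joins its two ends; all of them pair diimide in its cis form with ethyne or another terminal alkyne. The level is ωB97M-V/def2-TZVP//B3LYP-D3(BJ)/def2-SVP in the gas phase, the energies are electronic, and a barrier counts from the separated molecules. The card's median barrier is 3.4 kcal/mol, and eight of ten of its barriers lie between 2.1 kcal/mol and 3.9 kcal/mol. As an estimate for a member left out, the median of the others has a mean absolute error of 0.6 kcal/mol; for 95% of the members it lies within two kcal/mol. Made without this reaction, the estimate is 3.4 kcal/mol. The barrier from the calculation itself is 3.9 kcal/mol. Among the card's barriers this one lies at the upper edge of the span that holds eight of ten. The estimate came out 0.5 kcal/mol too low, a miss about as large as the card's mean error of 0.6 kcal/mol. At the saddle point, H8-C2: between 1.67 Å and 1.75 Å in eight of ten of the card's reactions, 1.72 Å by the card's estimate, 1.72 Å in the calculation; H1-C7: between 1.72 Å and 1.78 Å in eight of ten of the card's reactions, 1.75 Å by the card's estimate, 1.74 Å in the calculation; H8-N8: between 1.11 Å and 1.13 Å in eight of ten of the card's reactions, 1.11 Å by the card's estimate, 1.11 Å in the calculation; N1-H1: between 1.10 Å and 1.11 Å in eight of ten of the card's reactions, 1.11 Å by the card's estimate, 1.11 Å in the calculation. The saddle point is early, judged by how far the bond changes have come.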